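Reading the bonds off `[C:7](C(O)=O)(=[CH2:8])O[C@H]1[C@@H]([C@H](O)[C@@H](O)C(C(O)=O)=C1)O.F[C:6](F)F>>[C@@H]1([C@@H](O)[C@@H](C=C([C@@H]1O)C(O)=O)O[C:7]([CH2:8][C:6](F)(F)F)C(O)=O)O`, C8-C6 forms and no drawn bond breaks. C8-C7 turns into a single bond. In kind, the step is an attack of a carbon radical on the unsubstituted end of an alkene that bears a carbonyl group.

Now the neighbours of the reacting atoms. C8 is a methylene carbon, bonded to C7 and to two hydrogens. C7 carries a carboxylic acid group and an ether oxygen. That oxygen is bonded to a six-membered ring, which holds one double bond, three hydroxyl groups and a second carboxylic acid group. C6 bears three fluorines and the unpaired electron of the trifluoromethyl radical. In the product the unpaired electron stands on C7, which keeps its carboxylic acid group and its ether oxygen.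

That leaves plain questions for the bench chemist. How close are C8 and C6 at the saddle? How far has C8-C7 stretched there? How high does the barrier lie, and where does the step finish?

The computed structure has C8-C6 of length 2.51 Å in the transition state and C8-C7 at 1.34 Å in the transition state. The double bond of the alkene appears as C8-C7 at 1.33 Å at the reactant end of the path. The new bond and its neighbour appear as C8-C6 at 1.52 Å in the path's last minimum and C8-C7 at 1.49 Å at the end of the path.

On to the energies: numbers mean gas-phase electronic energy, counted from the partners' complex. The neural network potential OrbMol v2 provided the structures and energies. For this addition, the calculation gives a barrier of 1.6 kcal/mol. The step as a whole carries a -43.5 kcal/mol reaction energy, between the path's two minima. The barrier counts from one conformer and arrangement of the partners, and a lower one is not ruled out. The potential was fitted to ωB97M-V/def2-TZVPD.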